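`CCC[NH2+:8][BH3-:6].FC[CH:1]=[O:2]>>CCC[NH:8][BH2:6].FC[CH2:1][OH:2]`

`C1CC1[NH2+:8][BH3-:6].FC[CH:1]=[O:2]>>C1CC1[NH:8][BH2:6].FC[CH2:1][OH:2]`

One class holds both reactions shown: taken from left to right as drawn, either one is a transfer of two hydrogens from an amine borane to a carbonyl group.

The single change between the two structures is the group on N8. The propyl member carries an open chain of three carbons, the cyclopropyl member a ring of three carbons. On the left-hand side of each reaction stand the amine borane, with N8 drawn positive and B6 negative, and fluoroacetaldehyde, with its carbonyl group at C1 and O2. On the right-hand side stand the uncharged boron-nitrogen compound and fluoroethanol. The right-hand side has two bonds that the left-hand side lacks, H8-O2 and H6-C1. Two bonds are gone, H8-N8 and B6-H6, and C1-O2 drops to a single bond. On both sides the changed group is bonded directly to N8, an atom whose bonds change, and it belongs to a separate molecule from C1 and O2.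

Lower means further towards the negative; at 1.0 kcal/mol or less apart, two reaction energies are too close to call; either member's reaction energy is a difference between the separate, relaxed molecules of the two sides: right-hand side less left-hand side; reactants and products keep the structures optimised at B3LYP-D3(BJ)/def2-SVP, at whichever level their energy is computed; the reaction energies compared are electronic ones, for the gas phase.

At B3LYP-D3(BJ)/def2-SVP the propyl member shows a reaction energy of -25.3 kcal/mol, the cyclopropyl member one of -25.9 kcal/mol, 0.6 kcal/mol from each other: no lower member is named.

The reaction energies at ωB97M-V/def2-TZVP are -25.8 kcal/mol (the propyl member) and -26.9 kcal/mol (the cyclopropyl member); the difference comes to 1.1 kcal/mol, and the lower value belongs to the cyclopropyl member.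

The difference, the cyclopropyl member's reaction energy less the propyl member's, is what a formal exchange would cost or give: the cyclopropyl member's reaction forwards together with the propyl member's backwards.

Putting ωB97M-V/def2-TZVP in place of B3LYP-D3(BJ)/def2-SVP shifts the propyl member's reaction energy by -0.5 kcal/mol and the cyclopropyl member's by -1.0 kcal/mol; that takes the difference from -0.6 kcal/mol to -1.1 kcal/mol: a change of 0.5 kcal/mol.

The count for this class covers 271 pairs built from 249 reactions: by size, reaction energies shift by 1.7 kcal/mol in the median and differences change by 0.5 kcal/mol; eight in ten differences change by no more than 1.3 kcal/mol; a lower member is named at B3LYP-D3(BJ)/def2-SVP in 198 pairs; at ωB97M-V/def2-TZVP that member stays lower in 183, gives way in none, and the call is too close in 15; this pair is one of the pairs counted for the class.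

Looking ahead to the next pair of this class, no correction is applied: the difference at B3LYP-D3(BJ)/def2-SVP is taken over at ωB97M-V/def2-TZVP, and eight times out of ten that misses by 1.3 kcal/mol or less; of the 198 ranked pairs the ranking survives in 183; a difference changes by 0.5 kcal/mol in the median, a reaction energy on its own shifts by 1.7 kcal/mol: at least twice as much; whether either level is right in itself, these counts do not say.

This pair's own difference changes by 0.5 kcal/mol between the two settings, within the rule's 1.3 kcal/mol; and a ranking is possible at ωB97M-V/def2-TZVP (the cyclopropyl member lower) but not at B3LYP-D3(BJ)/def2-SVP.

How often such an estimate holds was counted on some computed cases of the class; for further cases it may hold less often.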